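The two rings as drawn differ in one place. The fluoro member is `C[C:9]1=[C:4](F)[CH2:5][O:6][S@@:2](=O)[CH2:8]1`, with a fluorine on C4, and the methoxycarbonyl member is `COC(=O)[C:4]1=[C:9](C)[CH2:8][S@@:2](=O)[O:6][CH2:5]1`, with the ester group on that same carbon. Each ring has six atoms, C9, C4, C5, O6, S2 and C8, with a methyl group on C9 and a further oxygen on S2. C4 is itself the end of no breaking bond. It stands next to C5, which carries O6, and it is doubly bonded to C9.

The reaction for the fluoro member runs `C[C:9]1=[C:4](F)[CH2:5][O:6][S@@:2](=O)[CH2:8]1>>C[C:9]([C:4](F)=[CH2:5])=[CH2:8].O=[S:2]=[O:6]`. Two bonds break, C8-S2 and C5-O6, and sulfur dioxide leaves. C8-C9 and C4-C5 each rise to a double bond, O6-S2 rises to a double bond, and C9-C4 drops to a single bond, which leaves a diene.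

The forecaster reasoned that the ester group would come into full conjugation with the new diene as the ring opened (a mistake, since the ester is already conjugated with the ring's double bond and is only cross-conjugated in the diene), and that this would lower the transition state and the product relative to the ring. The forecaster reasoned that fluorine would pull electron density through the bonds from C4 and from C5, and that this would make it harder for C5 to shed the oxygen. The forecaster argued that fluorine would add no extended conjugation to the diene. The forecaster expected the ester-bearing ring to open more easily by a moderate margin.

The setting, unless another is named: electronic energy, ωB97M-V/def2-TZVP//B3LYP-D3(BJ)/def2-SVP, the gas phase, with a barrier measured from the reactant at its lowest located minimum. On the order of the two members, the blind forecast that the methoxycarbonyl member would have the lower barrier holds: the barrier in electronic energy above the reactant at its lowest located minimum at ωB97M-V/def2-TZVP//B3LYP-D3(BJ)/def2-SVP in the gas phase for the methoxycarbonyl member, 20.9 kcal/mol, is lower than that for the fluoro member, 25.3 kcal/mol. The blind forecast of 2.0 kcal/mol for the gap by which the methoxycarbonyl member would lie below the other, both barriers taken in electronic energy above the reactant at its lowest located minimum at ωB97M-V/def2-TZVP//B3LYP-D3(BJ)/def2-SVP in the gas phase, came out 2.4 kcal/mol too small. Set side by side, the barrier in electronic energy above the reactant at its lowest located minimum at ωB97M-V/def2-TZVP//B3LYP-D3(BJ)/def2-SVP in the gas phase of the fluoro member lies 4.4 kcal/mol above that of the methoxycarbonyl member. In the geometry calculation alone, the barrier in electronic energy above the reactant at its lowest located minimum at B3LYP-D3(BJ)/def2-SVP in the gas phase for the fluoro member, 21.1 kcal/mol, is higher than that for the methoxycarbonyl member, 17.4 kcal/mol.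

Turn now to the two transition states. The charges are IAO charges and the bond orders are of Wiberg's kind, in the IAO basis, at B3LYP-D3(BJ)/def2-SVP. The transition state is central in both members. C5 is bonded directly to C4. The next bond to ask about is C5-O6. The two members are about the same in the C5-O6 distance, the charge on C8, the charge on O6 and the charge on S2, all at the transition state. The other breaking bond is C8-S2. C8-S2 at the transition state of the fluoro member, 2.19 Å, is shorter than that bond at the transition state of the methoxycarbonyl member, 2.33 Å. At the transition state of the methoxycarbonyl member, C8-S2 and C5-O6 are about equally far along. The step ends at the diene and sulfur dioxide, and the reaction energy in electronic energy between the separate, relaxed molecules of the two sides at ωB97M-V/def2-TZVP//B3LYP-D3(BJ)/def2-SVP in the gas phase for the fluoro member, 7.3 kcal/mol, is lower than that for the methoxycarbonyl member, 9.9 kcal/mol. At this level, the forecaster's guess that the ester group would lower the product relative to the ring does not hold. Back at the transition states, on the carbon beside the varied group, the charge on C5 at the transition state of the fluoro member, -0.16 e, is more negative than that at the transition state of the methoxycarbonyl member, -0.11 e.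

Does the charge on C5 at the transition state go along with the barrier in this pair?

In this pair the lower barrier in electronic energy above the reactant at its lowest located minimum at ωB97M-V/def2-TZVP//B3LYP-D3(BJ)/def2-SVP in the gas phase goes with the less negative charge on C5 at the transition state.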